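Which groups sit on the reacting atoms of `C[CH:5]([OH:3])[CH:6]=[CH2:2]>>C/[CH:5]=[CH:6]/[CH2:2][OH:3]`? C5 carries a methyl group, one hydrogen and the hydroxyl oxygen O3. Its neighbour C6 carries one hydrogen and is joined by a double bond to C2, a methylene end with two hydrogens and no other substituent.

The steps classed with this one are steps that start from one molecule, taken from two public data sets and computed anew; they share one pattern of bonds with it: a carbon-oxygen bond forms, a carbon-oxygen bond breaks, a carbon-carbon single bond becomes a double bond and a carbon-carbon double bond becomes a single bond. The sorting looks at the changing bonds and at which of them share an atom, at nothing beyond in the molecule; the members hold up to 10 non-hydrogen atoms.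

What is the reactant? It is a secondary alcohol, with the hydroxyl-bearing carbon C5 bonded to two further carbons and an alkene at the end of its chain.

Which bonds change between these atoms? C5-O3 breaks and C2-O3 forms, which carries the oxygen from one end of the three-carbon unit C5, C6, C2 to the other. C6-C2 drops to a single bond, and C5-C6 rises to a double bond. At the saddle point, O3, C2, C6 and C5 form a ring of four atoms.

What is new in the product? It is a primary alcohol: C2 bears O3 and two hydrogens, and the new double bond joins C5, with its methyl group and one hydrogen, to C6, with its one hydrogen and the carbon C2. The double bond is drawn trans.

Electronic energies in the gas phase, barriers from the minimum at the reactant end of the path; both levels on geometries from B3LYP-D3(BJ)/def2-SVP. The barrier of this step: 70.4 kcal/mol at B3LYP/def2-SVP; 70.0 kcal/mol at B3LYP-D3(BJ)/def2-SVP; the move, -0.4 kcal/mol. Among the 302 steps of its class computed alike the median move is -0.4 kcal/mol; between -1.1 kcal/mol and +0.2 kcal/mol lie eight of ten: this step lies inside that span. The class's median move is small, -0.4 kcal/mol, so it is the allowance that counts; what carries over to a next step computed alike is the barrier at B3LYP/def2-SVP plus the class's median, with an allowance of 0.7 kcal/mol, as an estimate of the barrier at B3LYP-D3(BJ)/def2-SVP: it held in eight of ten or more of these steps. Taken as it is, this step's barrier at B3LYP/def2-SVP misses the one at B3LYP-D3(BJ)/def2-SVP by 0.4 kcal/mol; adding the median gives 70.0 kcal/mol and leaves 0.0 kcal/mol: within the allowance. The 302 steps counted include this step.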